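`C[c:9]1[cH:1][cH:2]c(=O)o[cH:3]1.FC(F)(F)[C:8]#[CH:6]>>C[C:9]1=[CH:1][C@@H:2]2C(=O)O[C@H:3]1[CH:6]=[C:8]2C(F)(F)F`

`C[c:9]1[cH:1][cH:2]c(=O)o[cH:3]1.COB(OC)[C:8]#[CH:6]>>COB(OC)[C:8]1=[CH:6][C@H:3]2OC(=O)[C@@H:2]1[CH:1]=[C:9]2C`

As drawn, from left to right, either reaction is a Diels-Alder reaction of a 2-pyrone with an alkyne.

The single change between the two structures stands on the alkyne: the trifluoromethyl member carries on C8 a carbon atom with three fluorine atoms, and the dimethoxyboryl member carries on C8 a boron atom with two methoxy groups. C8 is a reacting atom, so the changed group stands directly on an atom that gains a bond. The other alkyne carbon, C6, bears a hydrogen atom. The pyrone partner is identical in both members: a six-membered ring of five carbon atoms and one oxygen atom, with a carbonyl group on the carbon beside the ring oxygen. C2 stands next to that carbonyl carbon, C3 next to the ring oxygen, and the diene runs through C2, C1, C9 and C3, with a methyl group on C9. In both members two bonds form, C2-C8 and C3-C6, and no bond is drawn as breaking. C1-C9 rises to a double bond, C2-C1 and C9-C3 each drop to a single bond, and the triple bond C8-C6 becomes a double bond. Each product is a bridged bicyclic lactone. Its bridgeheads C2 and C3 are joined by three bridges of two atoms each: C1 and C9, C8 and C6, and the carbonyl carbon with the ring oxygen. The varied group stays on C8, a doubly bonded ring carbon beside C2.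

Each structure is the one optimised in the gas phase, and the solvent model is laid on it by a single point; for either member a barrier is the height above the separated molecules; a gap is called only where it is larger than 1.0 kcal/mol; electronic energy and the level B3LYP-D3(BJ)/def2-SVP hold for every barrier here.

The trifluoromethyl member's barrier stands at 15.5 kcal/mol and the dimethoxyboryl member's at 13.5 kcal/mol in the gas phase; between the two lies a gap of 2.0 kcal/mol, the dimethoxyboryl member being the lower.

In a conductor-like polarizable continuum model of toluene the calculation gives 15.5 kcal/mol for the trifluoromethyl member and 14.5 kcal/mol for the dimethoxyboryl member; with 1.0 kcal/mol between the two, the barriers are too close to call.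

With the change of medium the trifluoromethyl member's barrier moves by 0.0 kcal/mol and the dimethoxyboryl member's by +1.0 kcal/mol; the dimethoxyboryl member's barrier less the trifluoromethyl member's makes a gap of -2.0 kcal/mol before the change and of -1.0 kcal/mol after, a move of 1.0 kcal/mol.

Taking the counted pairs of the class together, 533 pairs of 315 reactions, the median size of a barrier's move is 0.7 kcal/mol, that of a gap's move 0.2 kcal/mol; 0.5 kcal/mol or less holds for eight of ten gaps; counted over the 344 pairs whose gap is called in the gas phase: the same order in the conductor-like model of toluene in 320, the other order in none, too close to call in 24; the count holds this pair too.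

With a further pair of the class in view, what the gap is in the gas phase serves as the estimate in the conductor-like model of toluene, and 0.5 kcal/mol is what eight of ten keep within; a barrier by itself moves by 0.7 kcal/mol in the median, at least twice as far as a gap (0.2 kcal/mol); these numbers are on the change of medium alone, not on how true the continuum model is.

This pair's own move of the gap, 1.0 kcal/mol, lies beyond the 0.5 kcal/mol of eight in ten; and the order that is called in the gas phase cannot be called in the conductor-like model of toluene.

How often such an estimate holds was counted on some computed cases of the class; for further cases it may hold less often.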